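In `CC(C)(C)[SiH2:1][O:9]/[CH:6]=[CH:8]\[C:5](C)=[O:4]>>CC(C)(C)[SiH2:1][O:4]/[C:5](C)=[CH:8]\[CH:6]=[O:9]`, one bond has to be made, O4-Si1, and one has to be broken, O9-Si1. The step drawn here, read from left to right, is a 1,5-shift of a silyl group between the two oxygens of a silyl enol ether of a 1,3-dicarbonyl compound. In the reactant, the silicon atom Si1 sits on O9 and bears a tert-butyl group and two hydrogens. O9 is bonded to C6, which bears one hydrogen and is joined by a double bond to C8. C8 bears one hydrogen and is joined by a single bond to C5. C5 is the carbonyl carbon of a methyl ketone: it bears a methyl group and a double bond to O4, and O4 carries no further substituent. The double bond C8-C6 is drawn with O9 and C5 on the same side. Five atoms, O9, C6, C8, C5 and O4, thus form an open chain with Si1 on one end and a free carbonyl oxygen on the other. Si1 passes from O9 to O4 with its tert-butyl group and both hydrogens, and these three substituents stay on it. Four further bonds change order along the chain. C5-C8 rises to a double bond, and C6-O9 rises to a double bond. O4-C5 drops to a single bond, and C8-C6 drops to a single bond. The ends of the chain differ as drawn: C6 bears a hydrogen and C5 a methyl group, so reactant and product are isomers and two different molecules. In the product `C/[C:5](=[CH:8]/[CH:6]=[O:9])[O:4][SiH2:1]C(C)(C)C`, O4 now bears Si1, C5 bears the methyl group as an enol ether carbon, and C6 is the carbon of a new aldehyde group, with O9 as its oxygen. Both barriers are electronic energies in the gas phase, counted from the reactant at its lowest located minimum, on geometries from B3LYP-D3(BJ)/def2-SVP. 5.8 kcal/mol at M06-2X/def2-TZVP, 4.3 kcal/mol at ωB97M-V/def2-TZVP: this step's barrier moves by -1.5 kcal/mol between the two. For that change the class's median is -1.3 kcal/mol over 96 steps computed alike; eight of ten lie between -1.8 kcal/mol and -0.6 kcal/mol; this step lies inside that span. The barrier at M06-2X/def2-TZVP with the class's median added came within 0.7 kcal/mol of the barrier at ωB97M-V/def2-TZVP in eight of ten or more of these steps: allow for as much on a next step of the class. This step's own sum, 4.5 kcal/mol, misses its barrier at ωB97M-V/def2-TZVP by 0.2 kcal/mol: within the allowance; with nothing added the two barriers lie 1.5 kcal/mol apart; this step is one of the 96 steps counted.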